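On seeing `[H]/[N:8]=[C:4](\NC)[C:2](C)=O` and `C[NH+]=[C-:4][NH:8][C:2](C)=O` side by side, the forecaster thought of an acetyl group walking one atom along. The drawn structures say as much. The carbonyl carbon C2 sits on the amidine carbon C4 in the reactant and on the nitrogen N8 in the product. The bond C4-C2 breaks and the bond N8-C2 forms. C4 and N8 are joined to each other, so the three reacting atoms make a ring of three at the crossing point. In the product as drawn, C4 bears a negative formal charge and the methyl-bearing nitrogen next to it a positive one.

What would the transition state look like? The forecaster pictured C2 bridging the two atoms, partly bound to each. It reasoned that the product, with its separated charges, should lie well above the reactant. The forecaster inferred that such a climb should put the saddle point late. It expected the new bond to nitrogen to be largely made there, and it expected the old bond to carbon to be substantially stretched.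

How high would the barrier be? The forecaster argued that attack of the nitrogen lone pair on the carbonyl carbon should help somewhat. It held that the small ring and the costly product should nevertheless make the crossing expensive, and it guessed a high barrier.

Now to the geometry that the calculation finds. The saddle point has a single imaginary frequency of 373i cm-1, and the path has a single stage. The calculation gives N8-C2 at 1.61 Å and C4-C2 at 1.67 Å at the transition state. For comparison, the ends of the path show C4-C2 at 1.53 Å at the reactant end of the path and N8-C2 at 1.41 Å at the product end of the path.

How far have the bonds changed at that point? A word on the measures is needed: the charges are IAO charges and the bond orders are of Wiberg's kind, in the IAO basis, at B3LYP-D3(BJ)/def2-SVP. The calculation gives an N8-C2 bond order of 0.65 at the transition state and a C4-C2 bond order of 0.63. The bond between the two anchoring atoms shows a C4-N8 bond order of 1.40. Expressed as progress, N8-C2 has covered 59% of the way to its product bond order, while C4-C2 has covered 34% of the way to its product bond order. In the calculation, at the transition state, C4-C2 is less advanced than N8-C2, and on average the two forming and breaking bonds stand at 46% of their change in bond order at the transition state.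

Which of the two bonds carries the motion across the saddle? In the calculation, of the stretching of the two forming and breaking bonds in the imaginary mode, N8-C2 makes up 57%, and of the stretching of the two forming and breaking bonds in the imaginary mode, C4-C2 makes up 43%.

Where does the charge sit? At the start the calculation puts -0.52 e on N8 at the reactant end of the path, 0.20 e on C4 and 0.37 e on C2. The saddle point carries -0.38 e on N8 at the transition state, 0.09 e on C4 and 0.41 e on C2.

What does the shift cost? The convention comes before the figures: unless something else is named, an energy here is an electronic energy at ωB97M-V/def2-TZVP on geometries from B3LYP-D3(BJ)/def2-SVP in the gas phase, and a barrier is counted from the minimum at the reactant end of the path. The calculation gives a barrier of 52.1 kcal/mol in electronic energy above the minimum at the reactant end of the path at ωB97M-V/def2-TZVP//B3LYP-D3(BJ)/def2-SVP in the gas phase. For the step as a whole it gives a reaction energy of 16.7 kcal/mol in electronic energy between the minima at the two ends of the path at ωB97M-V/def2-TZVP//B3LYP-D3(BJ)/def2-SVP in the gas phase.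

The guesses can now be taken one at a time. On the bond to nitrogen: the blind forecast of 1.65 Å for N8-C2 at the transition state came out 0.04 Å too long, which counts as a hit. On the bond to carbon: the forecast of 1.95 Å for C4-C2 came out 0.28 Å too long. On the place of the saddle point along the path: the blind forecast that the transition state would be late does not hold: the saddle point is central. On the height: the blind forecast of 48.0 kcal/mol for the barrier in electronic energy above the minimum at the reactant end of the path at ωB97M-V/def2-TZVP//B3LYP-D3(BJ)/def2-SVP in the gas phase came out 4.1 kcal/mol too low.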